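Bonds to make and break, read off the drawing: `C[C+]([CH:1]=[CH2:7])[C:6](C)=[CH2:3]>>CC1=[C:6](C)[CH2:3][CH2:7][CH+:1]1`. C7-C3 forms. That is the bond I have to make. C7-C1 drops to a single bond. C6-C3 drops to a single bond. I find no bond that breaks outright.

Now the atoms, one by one. C7 is a methylene end of the chain. C3 is the other methylene end. C1 carries one hydrogen and is joined to C7 by a double bond. C6 carries a methyl group and is joined to C3 by a double bond. Between C1 and C6 stands the carbon with the formal positive charge, and that carbon carries a methyl group as well. Joining C7 to C3 links the two ends of the chain, so a ring closes.

The drawn product has a five-membered ring. In it, C1 bears the formal positive charge and one hydrogen. C6 keeps its methyl group and has a double bond to the carbon that held the charge in the reactant. C3 and C7 are methylene groups of the ring. That is all the drawing tells me.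

The step drawn here, read from left to right, is a 4 pi electrocyclic ring closure of a pentadienyl cation.

From here on I need energies and bond orders, so I fix the terms. Barriers are counted from the minimum at the reactant end of the path; unless something else is named they are given in electronic energy, in the gas phase, at B3LYP-D3(BJ)/def2-SVP. The bond orders are of Wiberg's kind, in the IAO basis and the charges are IAO charges.

Along the path the bonds change in one stage. One bond to watch, I decide, and that is C7-C3. C1 and C6 I leave to the drawing.

I start with the distance between C7 and C3: 26% into the stretch of the path in which the bonds change, the electronic energy at B3LYP-D3(BJ)/def2-SVP in the gas phase stands at 4.5 kcal/mol above the minimum at the reactant end of the path; C7-C3 is 2.44 Å long (bond order 0.25).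

Now the cost. How high is the barrier? The calculation gives a barrier of 5.1 kcal/mol in electronic energy above the minimum at the reactant end of the path at B3LYP-D3(BJ)/def2-SVP in the gas phase. Beside it I place a barrier of 4.7 kcal/mol in electronic energy above the minimum at the reactant end of the path at ωB97M-V/def2-TZVP//B3LYP-D3(BJ)/def2-SVP in the gas phase.

Next, the place of the saddle point. Where does the transition state lie? The transition state lies at 37% of the stretch of the path in which the bonds change. How far has the bond change come at that transition state? Judged by how far the bond change has come at the transition state, 27% (under 40% early, over 60% late), the transition state is early; the per cent of the stretch says where it lies on the way, which is another measure.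

I stay with the new bond. Where does C7-C3 stand in its own change? C7-C3 reaches half of its change at 56% of the stretch of the path in which the bonds change.

I go on along the path and look again at C7 and C3: 74% into the stretch of the path in which the bonds change, the electronic energy at B3LYP-D3(BJ)/def2-SVP in the gas phase stands at 6.4 kcal/mol below the minimum at the reactant end of the path; C7-C3 is 1.87 Å long (bond order 0.76).

Even so, at 74% of that stretch the path is not yet at its end: the energy there lies 21.9 kcal/mol above the minimum at the product end of the path. The computed step comes with a reaction energy of -28.3 kcal/mol in electronic energy between the minima at the two ends of the path at B3LYP-D3(BJ)/def2-SVP in the gas phase.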